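`F/[CH:9]=[CH:5]/[CH:1]=[CH2:3].COC(OC)[CH:7]=[O:4]`

The ring in which the bonds change holds six atoms at the saddle point, C9, C5, C1, C3, O4 and C7, and the reaction as drawn is `F/[CH:9]=[CH:5]/[CH:1]=[CH2:3].COC(OC)[CH:7]=[O:4]>>COC(OC)[C@@H:7]1[C@@H:9](F)[CH:5]=[CH:1][CH2:3][O:4]1`. As drawn, from left to right, this step is a hetero-Diels-Alder reaction of a diene with a heterodienophile. The diene `[CH2:3]=[CH:1]/[CH:5]=[CH:9]/F` carries fluorine on C9, and its other end, C3, is a methylene end. The heterodienophile `COC([CH:7]=[O:4])OC` brings the carbonyl pair C7 and O4, with the dimethoxymethyl group on C7. Two bonds form, C9-C7 and C3-O4. C5-C1 rises to a double bond, while C9-C5, C1-C3 and C7-O4 each drop to a single bond. The product `COC(OC)[C@H:7]1[O:4][CH2:3][CH:1]=[CH:5][C@@H:9]1F` is a six-membered ring with oxygen in it, and its double bond lies between C5 and C1.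

The saddle point, exo with the dimethoxymethyl group as reference, and the minima on both sides were optimised at B3LYP-D3(BJ)/def2-SVP in the gas phase; the other levels discussed here are single points on those structures. How high is the barrier at the level of these structures, and what is the reaction energy? What does each other level give for both, and how far does its barrier stand from the first?

What follows is electronic energy at B3LYP-D3(BJ)/def2-SVP in the gas phase, with each barrier counted from the separated molecules, wherever nothing else is named. The calculation gives a 15.7 kcal/mol barrier in electronic energy above the separated molecules at B3LYP-D3(BJ)/def2-SVP in the gas phase. Between the two sides of the step it finds a reaction energy that comes to -28.8 kcal/mol in electronic energy between the separate, relaxed molecules of the two sides at B3LYP-D3(BJ)/def2-SVP in the gas phase.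

Next comes a different functional on the same basis set. Single-point energies there yield a 19.9 kcal/mol barrier in electronic energy above the separated molecules at ωB97X-D/def2-SVP//B3LYP-D3(BJ)/def2-SVP in the gas phase. For the two sides of the step, the computed figure is a reaction energy that comes to -33.9 kcal/mol in electronic energy between the separate, relaxed molecules of the two sides at ωB97X-D/def2-SVP//B3LYP-D3(BJ)/def2-SVP in the gas phase. With B3LYP-D3(BJ)/def2-SVP as the reference, ωB97X-D/def2-SVP//B3LYP-D3(BJ)/def2-SVP gives a barrier, counted from the separated molecules, that is 4.2 kcal/mol higher, in electronic energy in the gas phase.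

The remaining level has a different basis set. Its single points yield a 23.4 kcal/mol barrier in electronic energy above the separated molecules at B3LYP/6-31G(d)//B3LYP-D3(BJ)/def2-SVP in the gas phase. Across the step, the computed figure is a reaction energy that comes to -21.8 kcal/mol in electronic energy between the separate, relaxed molecules of the two sides at B3LYP/6-31G(d)//B3LYP-D3(BJ)/def2-SVP in the gas phase. With B3LYP-D3(BJ)/def2-SVP as the reference, B3LYP/6-31G(d)//B3LYP-D3(BJ)/def2-SVP gives a barrier, counted from the separated molecules, that is 7.7 kcal/mol higher, in electronic energy in the gas phase.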